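`Fc1cc(F)cc([C:3]2=[CH:1][C@@H:4]3O[C@H:6]2[CH:2]=[CH:5]3)c1`

The one position that varies is the group on C3. That carbon bears, in turn, a 3,5-difluorophenyl group, a trifluoromethyl group, a 4-(methoxycarbonyl)phenyl group, a nitro group and a bromo group. Five members, one reaction. I write one of them down: `Fc1cc(F)cc([C:3]2=[CH:1][C@@H:4]3O[C@H:6]2[CH:2]=[CH:5]3)c1>>Fc1cc(F)cc(-[c:3]2[cH:1][cH:4]o[cH:6]2)c1.[CH:5]#[CH:2]`.

Now the frame. I trace the atoms of the 3,5-difluorophenyl member, `Fc1cc(F)cc([C:3]2=[CH:1][C@@H:4]3O[C@H:6]2[CH:2]=[CH:5]3)c1`. The same labels serve all five. C3 is double-bonded to C1. C1 is joined to C4. C4 and C6 are the two bridgeheads, and the oxygen links them. C6 is bonded back to C3. A second carbon bridge runs from C4 through C5 and C2 to C6, with a double bond between C5 and C2.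

Two bonds must break: C4-C5 and C6-C2. Nothing new forms. C5 and C2 leave as `C#C`. What stays behind is a ring of five atoms, four carbons and the oxygen. Inside it, C4-C1 rises to a double bond, C3-C6 rises to a double bond, and C1-C3 drops to a single bond. For the 3,5-difluorophenyl member, the product ring is `Fc1cc(F)cc(-c2ccoc2)c1`.

Where does the varied group sit relative to all this? C3 carries it. C3 belongs to neither breaking bond. C3 is bonded directly to C6, one end of C6-C2. C4, one end of C4-C5, stands two bonds from C3, through C1.

I sort the members by the atom attached to C3. In three of them it is carbon: a ring carbon in `Fc1cc(F)cc(C2=C[C@H]3C=C[C@@H]2O3)c1` and `COC(=O)c1ccc(C2=C[C@H]3C=C[C@@H]2O3)cc1`, a carbon holding three fluorines in `FC(F)(F)C1=C[C@@H]2C=C[C@H]1O2`. In `O=[N+]([O-])C1=C[C@H]2C=C[C@@H]1O2` it is the nitrogen of the nitro group. In `BrC1=C[C@@H]2C=C[C@H]1O2` it is the bromine itself.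

I set down what is open. How high is the barrier in each member? Which other quantity changes along with it? What do the two breaking bonds look like at the transition state?

I need an energy convention now. Unless something else is named, an energy here is an electronic energy at ωB97M-V/def2-TZVP on geometries from B3LYP-D3(BJ)/def2-SVP in the gas phase, and a barrier is counted from the reactant at its lowest located minimum.

I start with two members that carry fluorine, and the barrier in electronic energy above the reactant at its lowest located minimum at ωB97M-V/def2-TZVP//B3LYP-D3(BJ)/def2-SVP in the gas phase for the 3,5-difluorophenyl member, 41.6 kcal/mol, and that for the trifluoromethyl member, 41.9 kcal/mol, are about the same. The 4-(methoxycarbonyl)phenyl group comes next, with a barrier of 41.6 kcal/mol in electronic energy above the reactant at its lowest located minimum at ωB97M-V/def2-TZVP//B3LYP-D3(BJ)/def2-SVP in the gas phase for the 4-(methoxycarbonyl)phenyl member. Now the two members with an atom other than carbon on C3, and there the barrier in electronic energy above the reactant at its lowest located minimum at ωB97M-V/def2-TZVP//B3LYP-D3(BJ)/def2-SVP in the gas phase for the nitro member, 40.8 kcal/mol, is lower than that for the bromo member, 42.0 kcal/mol. Across all five, the calculation finds a range of 1.2 kcal/mol between the lowest and the highest value of the barrier in electronic energy above the reactant at its lowest located minimum at ωB97M-V/def2-TZVP//B3LYP-D3(BJ)/def2-SVP in the gas phase in the series.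

What else changes from member to member? I take one quantity at a time, and I begin with the two sides of the reaction. The calculation assigns a reaction energy of 16.2 kcal/mol in electronic energy between the separate, relaxed molecules of the two sides at ωB97M-V/def2-TZVP//B3LYP-D3(BJ)/def2-SVP in the gas phase for the 3,5-difluorophenyl member. Next stands a reaction energy of 15.5 kcal/mol in electronic energy between the separate, relaxed molecules of the two sides at ωB97M-V/def2-TZVP//B3LYP-D3(BJ)/def2-SVP in the gas phase for the trifluoromethyl member. The 4-(methoxycarbonyl)phenyl group brings a reaction energy of 16.4 kcal/mol in electronic energy between the separate, relaxed molecules of the two sides at ωB97M-V/def2-TZVP//B3LYP-D3(BJ)/def2-SVP in the gas phase for the 4-(methoxycarbonyl)phenyl member. The nitro group comes with a reaction energy of 15.6 kcal/mol in electronic energy between the separate, relaxed molecules of the two sides at ωB97M-V/def2-TZVP//B3LYP-D3(BJ)/def2-SVP in the gas phase for the nitro member. With bromine on C3, I read a reaction energy of 16.8 kcal/mol in electronic energy between the separate, relaxed molecules of the two sides at ωB97M-V/def2-TZVP//B3LYP-D3(BJ)/def2-SVP in the gas phase for the bromo member.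

Back to the saddle point. What length does C4-C5 have there in each member? In rising order of the length of C4-C5 at the transition state: the bromo member, 2.19 Å, and the trifluoromethyl member, 2.19 Å, about the same; the 3,5-difluorophenyl member, 2.23 Å, and the 4-(methoxycarbonyl)phenyl member, 2.24 Å, about the same; the nitro member, 2.29 Å.

Now the other breaking bond, the one that starts at the neighbour of C3. What length does it have? The optimised structures have C6-C2 at 2.13 Å at the transition state of the bromo member, C6-C2 at 2.11 Å at the transition state of the trifluoromethyl member and C6-C2 at 2.09 Å at the transition state of the 3,5-difluorophenyl member. The remaining two show C6-C2 at 2.08 Å at the transition state of the 4-(methoxycarbonyl)phenyl member and C6-C2 at 2.02 Å at the transition state of the nitro member.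

I want a second measure of these two bonds. The bond orders are of Wiberg's kind, in the IAO basis, at B3LYP-D3(BJ)/def2-SVP. How far has each one changed at the transition state? I take the nitro member. C4-C5 stands at 65% of its change in bond order at the transition state of the nitro member, and C6-C2 stands at 53% of its change in bond order. Where does its saddle point stand on the path? The transition state of the nitro member is central.

I check three further members on that same question. The transition state of the 3,5-difluorophenyl member is central, the transition state of the trifluoromethyl member is central, and the transition state of the 4-(methoxycarbonyl)phenyl member is central.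

Now the bromo member, with its two bonds in turn. C4-C5 stands at 61% of its change in bond order at the transition state of the bromo member, and C6-C2 stands at 59% of its change in bond order. I set the two bonds side by side: at the transition state of the bromo member, C4-C5 and C6-C2 are about equally far along. Where does that leave its saddle point? The transition state of the bromo member is late.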